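What barrier, what lengths for the two new bonds and what position along the path belong to the transition state of the step `O=C1CC[N+:4](=[CH2:7])[N-:2]1.CC[C:8]#[C:5]C>>CC[C:8]1=[C:5](C)[CH2:7][N:4]2CCC(=O)[N:2]21`?

The forecaster could see the structures, the bonds that change, the level, the medium and what was asked, and it could see no number of the calculation. The step drawn here, read from left to right, is a 1,3-dipolar cycloaddition of an azomethine imine to an alkyne. Partner A is `[CH2:7]=[N+:4]1CCC(=O)[N-:2]1`, which bears N2, N4 and C7, and partner B is `C[C:5]#[C:8]CC`, which bears C5 and C8.

Partner A contains a five-membered ring that holds two adjacent nitrogens, two methylene groups and a carbonyl group. Its N4 bears the positive formal charge and a double bond to the exocyclic methylene carbon C7, while N2 bears the negative formal charge and is bonded to the carbonyl carbon. Partner B is an internal alkyne: C5 carries a methyl group, C8 carries an ethyl group, and a triple bond joins the two. Two bonds form, C7-C5 and N2-C8. C7-N4 drops to a single bond, and the link between C5 and C8 is drawn as a double bond in the product. The product has a new five-membered ring fused to the old one along the nitrogen-nitrogen bond.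

The forecaster reasoned that the carbonyl group should pull charge from the neighbouring N2 and blunt its nucleophilicity. It expected neither frontier-orbital pairing to be especially favourable with only alkyl groups on the alkyne. The forecaster thought that these alkyl groups would add to the cost of bending the alkyne. The forecaster inferred its figure for the barrier from these points, counted in enthalpy from the pre-reaction complex. For the geometry, the forecaster mistook C7 for the more nucleophilic end of the dipole, which in an azomethine imine is the terminal nitrogen, here N2, and let that mistaken premise fix its estimates for C7-C5 and N2-C8. It reasoned that two sigma bonds gained for two pi bonds should make the step strongly exothermic, so the transition state should be early, with little bonding developed.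

The saddle point in the calculation has a single imaginary frequency of 362i cm-1, and the path has a single stage. C7-C5 makes up 78% of the stretching of the two forming bonds in the imaginary mode, and N2-C8 makes up 22% of the stretching of the two forming bonds in the imaginary mode.

The new carbon-carbon contact comes to a C7-C5 distance of 2.15 Å at the transition state. The forecast of 2.20 Å for C7-C5 proved 0.05 Å too long, which counts as a hit. The same bond ends as a C7-C5 distance of 1.52 Å at the product end of the path. The nitrogen-carbon contact stands at an N2-C8 distance of 2.37 Å at the transition state. For this contact, the forecast of 2.45 Å for N2-C8 proved 0.08 Å too long, which counts as a hit. Its final value is an N2-C8 distance of 1.41 Å at the product end of the path.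

The next question is how far the bonding has come. By bond order is meant the Wiberg bond order in the IAO basis, by charge the IAO charge, at B3LYP-D3(BJ)/def2-SVP. The two forming bonds carry a bond order of 0.35 for C7-C5 at the transition state and a bond order of 0.22 for N2-C8. The multiple bonds of the two partners carry a bond order of 1.39 for C7-N4 and a bond order of 2.43 for C5-C8. In terms of progress, C7-C5 has made 35% of its change in bond order, and N2-C8 has made 21% of its change in bond order. The two forming bonds have made 28% of their change in bond order on average. On the position along the path: the blind forecast that the transition state would be early holds: the transition state is early.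

The frontier orbitals of the partners come next. Partner A has the HOMO of partner A at -6.2 eV at B3LYP-D3(BJ)/def2-SVP and the LUMO of partner A at -1.7 eV at B3LYP-D3(BJ)/def2-SVP. Partner B has the HOMO of partner B at -6.7 eV at B3LYP-D3(BJ)/def2-SVP and the LUMO of partner B at 1.2 eV at B3LYP-D3(BJ)/def2-SVP. The gap from the HOMO of partner B to the LUMO of partner A at B3LYP-D3(BJ)/def2-SVP, 5.1 eV, is smaller than the gap from the HOMO of partner A to the LUMO of partner B at B3LYP-D3(BJ)/def2-SVP, 7.4 eV.

That leaves the energies. The setting, unless another is named: enthalpy, PBE0-D3(BJ)/def2-TZVP//B3LYP-D3(BJ)/def2-SVP, the gas phase, with a barrier measured from the complex of the two partners. Reaching the saddle point costs each partner energy, and the interaction between them pays part of it back. The electronic distortion energy of partner A at B3LYP-D3(BJ)/def2-SVP in the gas phase, 12.3 kcal/mol, and that of partner B, 11.7 kcal/mol, are about the same. The 12.3 kcal/mol of electronic energy to distort partner A, the 11.7 kcal/mol of electronic energy to distort partner B and the electronic interaction energy of -17.3 kcal/mol between them add up to the barrier of 6.7 kcal/mol in electronic energy above the separated molecules at B3LYP-D3(BJ)/def2-SVP in the gas phase. The step as a whole has a -50.3 kcal/mol reaction energy in enthalpy between the minima at the two ends of the path at PBE0-D3(BJ)/def2-TZVP//B3LYP-D3(BJ)/def2-SVP in the gas phase. For the height of the pass, the calculation gives a barrier of 14.6 kcal/mol in enthalpy above the complex of the two partners at PBE0-D3(BJ)/def2-TZVP//B3LYP-D3(BJ)/def2-SVP in the gas phase. The blind forecast of 19.5 kcal/mol for the barrier in enthalpy above the complex of the two partners at PBE0-D3(BJ)/def2-TZVP//B3LYP-D3(BJ)/def2-SVP in the gas phase proved 4.9 kcal/mol too high. For steps of this kind the more reliable ωB97M-V/def2-TZVP puts the reaction energy about 4 kcal/mol higher than PBE0-D3(BJ)/def2-TZVP does, which would make it about -46 kcal/mol in enthalpy for this step. For steps of this kind ωB97M-V/def2-TZVP puts the barrier above the complex of the two partners about 3 kcal/mol higher than PBE0-D3(BJ)/def2-TZVP does.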